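The forecaster could see the two drawn structures, the list of bonds that change, the level of theory and the medium; it could see no energy, no length and no charge from the calculation. The drawing itself says a good deal. Partner A is `[F-:2]`, which bears F2, and partner B is `CC[CH:8]([Br:1])CC`, which bears Br1 and C8. C8 is a carbon atom that carries one hydrogen, two ethyl groups and the bromine atom. In the reaction `[F-:2].CC[CH:8](CC)[Br:1]>>CC[CH:8](CC)[F:2].[Br-:1]` the bond F2-C8 forms and the bond C8-Br1 breaks, so an anion enters and an anion leaves, and the formal negative charge passes from fluorine to bromine.

From the structures one would expect a substitution with attack opposite the bromine atom. The forecaster reasoned that the two ethyl groups on the reacting carbon would hamper this approach and would add to the barrier of a primary case. The forecaster thought that fluoride would stay reactive in a polar aprotic continuum, and it reasoned that this would keep the barrier from going beyond the range it named. For the breaking bond the forecaster assumed an ordinary reactant length and expected a clear stretch on top of it at the transition state. For the forming bond the forecaster argued that a small and only partly bonded fluorine should still stand well beyond its product distance. On the position of the transition state the forecaster judged that the energy released by the exchange would argue for an early one. It thought that the secondary carbon and the compact nucleophile would work the other way, so it expected a central transition state.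

The geometry comes first. At the start of the path the optimised structure has C8-Br1 at 2.04 Å at the reactant end of the path. At the saddle point the same bond appears as C8-Br1 at 2.60 Å at the transition state. On this leaving-group distance, the forecast of 2.45 Å for C8-Br1 was 0.15 Å too short, which counts as a hit. The entering side is read in the same manner, against its end value: the product has F2-C8 at 1.43 Å at the product end of the path, while the saddle point shows F2-C8 at 2.28 Å at the transition state. The forecast of 2.00 Å for F2-C8 was 0.28 Å too short.

Lengths alone leave open how much bonding each contact carries, and for that a convention is needed: charges are IAO charges and bond orders are Wiberg bond orders in the IAO basis, at B3LYP-D3(BJ)/ma-def2-SVP (with p functions on hydrogen). The saddle point has F2-C8 with a bond order of 0.18 at the transition state and C8-Br1 with a bond order of 0.41. Set against the whole change of each bond, F2-C8 stands at 19% of its change in bond order, and C8-Br1 stands at 54% of its change in bond order. For the pair, the two forming and breaking bonds have made 36% of their change in bond order on average. As to where on the path the saddle point lies, the blind forecast that the transition state would be central does not hold: the transition state is early.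

The charges follow the same two ends of the reacting axis. Fluorine begins as F2 with a charge of -0.96 e at the reactant end of the path and is found as F2 with a charge of -0.85 e at the transition state. Bromine begins as Br1 with a charge of -0.21 e at the reactant end of the path and is found as Br1 with a charge of -0.67 e at the transition state. Between the two molecules, partner A has given up 0.15 e of charge at the transition state.

The height of the saddle point remains. The convention for the energies is this: barriers are counted from the complex of the two partners; the geometries were optimised in that medium too; unless something else is named they are given in electronic energy, in a conductor-like polarizable continuum model of acetonitrile, at ωB97M-V/def2-TZVP//B3LYP-D3(BJ)/ma-def2-SVP (with p functions on hydrogen). Between the two ends the calculation finds a -29.7 kcal/mol reaction energy in electronic energy between the minima at the two ends of the path at ωB97M-V/def2-TZVP//B3LYP-D3(BJ)/ma-def2-SVP (with p functions on hydrogen) in a conductor-like polarizable continuum model of acetonitrile. The choice of functional matters for the barrier, and one other hybrid functional yields a barrier in electronic energy above the complex of the two partners at M06-2X/def2-TZVP//B3LYP-D3(BJ)/ma-def2-SVP (with p functions on hydrogen) in a conductor-like polarizable continuum model of acetonitrile that comes to 13.0 kcal/mol. The reference treatment gives a barrier in electronic energy above the complex of the two partners at ωB97M-V/def2-TZVP//B3LYP-D3(BJ)/ma-def2-SVP (with p functions on hydrogen) in a conductor-like polarizable continuum model of acetonitrile that comes to 12.3 kcal/mol. Regarding this height, the blind forecast of 18.0 kcal/mol for the barrier in electronic energy above the complex of the two partners at ωB97M-V/def2-TZVP//B3LYP-D3(BJ)/ma-def2-SVP (with p functions on hydrogen) in a conductor-like polarizable continuum model of acetonitrile was 5.7 kcal/mol too high.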